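Both partners can be read directly from the drawing. The first is `C[C:7](C)=[N+:1]=[N-:9]`. Its carbon C7 carries two methyl groups and is doubly bonded to N1, which bears a formal positive charge, while the terminal atom N9 bears a formal negative charge and has no substituent. The second partner is `Fc1ccc(C[C:4]#[CH:2])cc1`. Its triple bond joins C2, which carries a hydrogen, to C4, which carries a methylene group leading to a fluorinated benzene ring. The fluorine stands on the ring carbon opposite that methylene, so ring and methylene both lie between it and the triple bond.

The two ends of the first partner can meet the two ends of the second in two ways. The path called substituted carbon at nitrogen is drawn as `C[C:7](C)=[N+:1]=[N-:9].Fc1ccc(C[C:4]#[CH:2])cc1>>C[C:7]1(C)[N:1]=[N:9][C:4](Cc2ccc(F)cc2)=[CH:2]1`, and in it C7-C2 and N9-C4 form. The path called substituted carbon at carbon is drawn as `C[C:7](C)=[N+:1]=[N-:9].Fc1ccc(C[C:4]#[CH:2])cc1>>C[C:7]1(C)[N:1]=[N:9][CH:2]=[C:4]1Cc1ccc(F)cc1`, and in it C7-C4 and N9-C2 form. On either path C7-N1 drops to a single bond and C2-C4 drops to a double bond, and each product holds a five-membered ring of C7, N1, N9, C4 and C2. The two products differ in the neighbours of the benzyl-bearing C4: N9 in one, C7 in the other.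

The forecaster reasoned that the two methyl groups would raise the filled frontier orbital of the diazo partner. It reasoned that the largest lobe of that orbital would lie on C7. The forecaster judged that the fluorobenzyl group would behave as an ordinary alkyl substituent. The forecaster expected the empty orbital of the alkyne to be polarized toward C2. The forecaster reasoned that the main orbital pairing would then match C7 with C2 and N9 with C4. The methyl-laden C7 should also bond to the hydrogen-bearing C2 and should leave the benzyl-bearing C4 to the unsubstituted N9. The forecaster expected that the substituted carbon at nitrogen path would have the lower barrier.

Unless the sentence names something else, read every energy as electronic energy at ωB97M-V/def2-TZVP on geometries from B3LYP-D3(BJ)/def2-SVP in the gas phase and every barrier as measured from the separated molecules. The blind forecast that the substituted carbon at nitrogen path would have the lower barrier does not hold: the barrier in electronic energy above the separated molecules at ωB97M-V/def2-TZVP//B3LYP-D3(BJ)/def2-SVP in the gas phase on the substituted carbon at nitrogen path, 12.0 kcal/mol, and that on the substituted carbon at carbon path, 12.9 kcal/mol, are about the same.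

What do the two saddle points look like? In each of them the five reacting atoms form a ring. For the analysis of these structures, by bond order is meant the Wiberg bond order in the IAO basis, by charge the IAO charge, at B3LYP-D3(BJ)/def2-SVP. The optimised structure on one side has lengths of 2.24 Å for C7-C2 and 2.39 Å for N9-C4 at the transition state of the substituted carbon at nitrogen path. Its rival has lengths of 2.33 Å for C7-C4 and 2.27 Å for N9-C2 at the transition state of the substituted carbon at carbon path. The transition state is early in both paths.

Now the gap between the two paths. The barrier in electronic energy above the separated molecules at ωB97M-V/def2-TZVP//B3LYP-D3(BJ)/def2-SVP in the gas phase of the substituted carbon at carbon path and that of the substituted carbon at nitrogen path lie 0.9 kcal/mol apart, which counts as about the same. The substituted carbon at nitrogen path and the substituted carbon at carbon path lie too close to name a winner.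

The charges offer a further view of the two saddle points, beginning with the alkyne carbons. On the path that joins C7 to C2, the calculation finds a charge of -0.26 e on C2 at the transition state of the substituted carbon at nitrogen path beside a charge of -0.06 e on C4. On the path that joins C7 to C4, it finds a charge of -0.25 e on C2 at the transition state of the substituted carbon at carbon path beside a charge of -0.08 e on C4.

The diazo partner comes next. At its substituted carbon, the charge on C7 at the transition state of the substituted carbon at nitrogen path, 0.04 e, and that at the transition state of the substituted carbon at carbon path, 0.03 e, are about the same. At its terminal nitrogen, the charge on N9 at the transition state of the substituted carbon at carbon path, -0.11 e, is more positive than that at the transition state of the substituted carbon at nitrogen path, -0.14 e.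

The two ring products can be set side by side as well: the reaction energy in electronic energy between the separate, relaxed molecules of the two sides at ωB97M-V/def2-TZVP//B3LYP-D3(BJ)/def2-SVP in the gas phase on the substituted carbon at nitrogen path, -61.0 kcal/mol, and that on the substituted carbon at carbon path, -60.8 kcal/mol, are about the same. In a second evaluation of the two saddle points, the barrier in electronic energy above the separated molecules at B3LYP-D3(BJ)/def2-SVP in the gas phase on the substituted carbon at nitrogen path, 9.0 kcal/mol, and that on the substituted carbon at carbon path, 9.6 kcal/mol, are about the same.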